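Looking at `C[C:8](C#N)=[N+:2]=[N-:5].COC(=O)[C:9]#[N:1]>>COC(=O)[C:9]1=[N:1][N:5]=[N:2][C@@:8]1(C)C#N`, how do C8-C9 and N5-N1 come to be made, and what becomes of C8-N2 and C9-N1?

As drawn, from left to right, this step is a 1,3-dipolar cycloaddition of a diazo compound to a nitrile.

Take the molecules one at a time. In the diazo compound, the carbon C8 carries a methyl group and a cyano group, and a double bond joins it to N2. N2 carries the formal positive charge and is doubly bonded in turn to the end nitrogen N5, which carries the formal negative charge. In the nitrile, the carbon C9 carries a methyl ester group, and a triple bond joins it to N1, which has no further neighbour. The diazo compound holds a carbon-nitrogen triple bond of its own, in the cyano group on C8, but that group stays as drawn.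

Now for the changes. Two bonds form: C8-C9 joins the two carbons, and N5-N1 joins the two end nitrogens. Nothing breaks as drawn. C8-N2 drops to a single bond, and C9-N1 goes from a triple bond to a double bond. N2-N5 is drawn as a double bond on both sides of the arrow. At the saddle point, the reacting atoms C8, N2, N5, N1 and C9 form a ring of five atoms.

The product holds a new five-membered ring of two carbons and three nitrogens, and it has no formal charges. C8 now bears four single bonds, to the methyl group, the cyano group, N2 and C9, and it is drawn as a stereocentre with one configuration. The ester group stays on C9, which now bears a double bond to N1 and a single bond to C8.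

Both barriers are electronic energies in the gas phase, counted from the separated molecules, on geometries from B3LYP-D3(BJ)/def2-SVP. -2.4 kcal/mol: by so much this step's barrier moves from M06-2X/def2-TZVP, 19.4 kcal/mol, to ωB97M-V/def2-TZVP, 17.0 kcal/mol. The 47 steps of its class computed alike show -1.8 kcal/mol in the median for that change, eight of ten between -2.9 kcal/mol and -1.0 kcal/mol: this step lies inside that span. A next step of this class computed alike: its barrier at M06-2X/def2-TZVP plus the class's median, give or take 1.1 kcal/mol, is what to expect at ωB97M-V/def2-TZVP: it held in eight of ten or more of these steps. This step's own sum, 17.6 kcal/mol, misses its barrier at ωB97M-V/def2-TZVP by 0.6 kcal/mol: within the allowance; without the median added the miss is 2.4 kcal/mol; this step is itself among the 47 steps counted.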